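A forecast for this step starts from the drawn structures, the bonds that change, the level and the medium, and it sees no number of the calculation. The reaction as drawn is `C[Si](C)(C)O/[C:7](=[CH:6]/[CH:9]=[N:8]/C)[CH3:1]>>C[Si](C)(C)O[C:7](/[CH:6]=[CH:9]\[NH:8]C)=[CH2:1]`. As drawn, from left to right, this step is a [1,5] sigmatropic shift of hydrogen from a methyl group, cis to the imine carbon and facing the lone pair of nitrogen, to the nitrogen of a 1-azadiene, giving a dienamine.

The labels can be read off directly. In the reactant, C7 carries the trimethylsilyloxy group and the methyl carbon C1, and it stands double-bonded to C6. C6 is joined to C9, C9 stands double-bonded to N8, and N8 bears a methyl group. H1 is one of the hydrogens on C1. In the product, C1 is a methylene end double-bonded to C7, C6 is double-bonded to C9, and N8 carries the former H1 and its methyl group. H1-C1 breaks and H1-N8 forms. C1-C7 rises to a double bond and C6-C9 rises to a double bond, while C7-C6 drops to a single bond and C9-N8 drops to a single bond.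

The forecaster pictured the migrating hydrogen shared between the two ends of the chain. It reasoned that nitrogen as the accepting end should lower the barrier relative to an all-carbon chain, since its lone pair and the polarised imine would let the hydrogen move with partial protic character. The forecaster argued that the silyloxy group on C7 should raise the energy of the H1-C1 bond and make it easier to break. The forecaster concluded that the barrier should lie below that of an all-carbon shift. The forecaster judged the step to be close to thermoneutral, with a carbon-hydrogen bond traded for a nitrogen-hydrogen bond and a carbon-nitrogen double bond traded for a carbon-carbon double bond. From that balance a roughly symmetric hydrogen transfer would be expected, with H1-C1 stretched and H1-N8 a little shorter. The transition state should then stand centrally between reactant and product.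

Energies are given in electronic energy at ωB97M-V/def2-TZVP//B3LYP-D3(BJ)/def2-SVP in the gas phase and a barrier is counted from the reactant at its lowest located minimum, unless something else is named. How high is the climb? The calculation gives a barrier that comes to 28.0 kcal/mol in electronic energy above the reactant at its lowest located minimum at ωB97M-V/def2-TZVP//B3LYP-D3(BJ)/def2-SVP in the gas phase. The blind forecast of 31.0 kcal/mol for the barrier in electronic energy above the reactant at its lowest located minimum at ωB97M-V/def2-TZVP//B3LYP-D3(BJ)/def2-SVP in the gas phase lies 3.0 kcal/mol over the calculated value. For the step as a whole, the computed result is a 1.9 kcal/mol reaction energy in electronic energy between the reactant and the product, each at its lowest located minimum at ωB97M-V/def2-TZVP//B3LYP-D3(BJ)/def2-SVP in the gas phase.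

The geometry comes next, beginning at the carbon that gives up the hydrogen. H1 starts on C1, with an H1-C1 distance of 1.10 Å at the reactant end of the path. The breaking bond then reaches an H1-C1 distance of 1.42 Å at the transition state. The forecast of 1.42 Å for H1-C1 is exactly the calculated value and counts as a hit. The forming bond stands at an H1-N8 distance of 1.31 Å. The forecast of 1.32 Å for H1-N8 is 0.01 Å longer than the calculated value and counts as a hit. The finished bond in the dienamine comes out with an H1-N8 distance of 1.02 Å at the product end of the path.

Charges are IAO charges and bond orders are Wiberg bond orders in the IAO basis, at B3LYP-D3(BJ)/def2-SVP. What happens to the charge on the three atoms of the transfer? H1 carries 0.14 e on H1 at the reactant end of the path and then 0.22 e on H1 at the transition state. C1 carries -0.41 e on C1 at the reactant end of the path and then -0.50 e on C1 at the transition state. N8 carries -0.29 e on N8 at the reactant end of the path and then -0.28 e on N8 at the transition state.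

The bonds of the chain can be followed in the same way. Along the chain the optimised structure has a C1-C7 bond order of 1.29, a C7-C6 bond order of 1.36 and a C6-C9 bond order of 1.36. The imine end has a C9-N8 bond order of 1.53. The hydrogen in transit shows an H1-C1 bond order of 0.43 and an H1-N8 bond order of 0.45.

How far have the two bonds to hydrogen come? H1-C1 has covered 55% of the way to its product bond order, and H1-N8 has covered 51% of the way to its product bond order. On average the two forming and breaking bonds stand at 53% of their change in bond order. At the transition state, H1-C1 and H1-N8 are about equally far along. Along the path the bonds change in one stage. The blind forecast that the transition state would be central holds: this is a central transition state.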